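The question is which bonds change in `C[C:6]1=[C:1](C)[C@@H:4](Br)[C:5]1=O>>C[C:6](/[C:1](C)=[CH:4]\Br)=[C:5]=O` and how high the barrier of this step is.

C5-C4 breaks, and it is the one bond that has to be broken: it is the ring bond between the carbonyl carbon and the carbon that carries the bromine. No bond has to be made between atoms that were apart. What has to be made instead is bond order inside the carbon skeleton: C5-C6 rises to a double bond, C1-C4 rises to a double bond, and C6-C1 drops to a single bond.

The structures show where these changes sit. The reactant is a four-membered ring of C6, C1, C4 and C5. C5 carries the carbonyl oxygen, C4 carries one hydrogen and the bromine, and C6 and C1 each carry a methyl group and share the ring's double bond. C5 is joined to C4 and C6 in the ring, so the loss of C5-C4 leaves the four carbons as an open chain running from C5 through C6 and C1 to C4. In the product C5 stands between two double bonds, one to oxygen and one to C6, which makes this end of the chain a ketene. The other end is an alkene that keeps the bromine on C4. As drawn, the bromine stands cis to C6 across the new double bond between C1 and C4, and the methyl group on C1 stands trans to the bromine.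

A count of the drawn bonds closes the structural part: the reactant holds two double bonds and the product three, and the ring bond that is lost is exchanged for the additional one. The path is one step, with one saddle point between two minima.

What remains is the height of that saddle point.

Energies are electronic, at B3LYP-D3(BJ)/def2-SVP; the barrier is counted from the minimum at the reactant end of the path; each number in a solvent rests on single points at the gas-phase geometries and is set against the gas phase; 0.5 kcal/mol or less counts as about the same.

The calculation gives the ring opening a barrier of 35.1 kcal/mol in the gas phase.

In acetonitrile the conductor-like model raises the barrier by 1.6 kcal/mol and SMD raises it by 2.1 kcal/mol.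

In toluene the conductor-like model raises the barrier by 0.9 kcal/mol and SMD raises it by 1.5 kcal/mol.

Of the two solvents in the conductor-like model, acetonitrile gives the higher barrier, by 0.7 kcal/mol.

Charges are IAO charges.

The labelled atoms as drawn are the four ring carbons C1, C4, C5 and C6, and the bonds that change at them are C5-C4, C5-C6, C1-C4 and C6-C1.

The labelled atoms bear 0.24 e more charge, whatever its sign, at the transition state than at the reactant end of the path.

In every 100 steps computed alike whose labelled atoms bear over 0.10 e more charge, signs aside, at the transition state, acetonitrile in the conductor-like model lowers the barrier in 64, raises it in 16 and leaves it about the same in 20: this step belongs to the 16 with the higher barrier; in SMD acetonitrile raises this step's barrier.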